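`CC(C)/[CH:9]=[S+:3]/[O-:1].C1CC([CH:2]=[CH2:8])C1>>CC(C)[C@H:9]1[S:3][O:1][CH2:8][C@@H:2]1C1CCC1`

`CC(C)/[CH:9]=[S+:3]/[O-:1].CC(C)O[CH:2]=[CH2:8]>>CC(C)O[C@H:2]1[C@H:9](C(C)C)[S:3][O:1][CH2:8]1`

Taken from left to right as drawn, the one reaction is a 1,3-dipolar cycloaddition of a sulfine (a thiocarbonyl oxide) to an alkene and so is the other.

What stays the same in both reactions is the sulfine on the left-hand side and the way the atoms of the two partners join. In the cyclobutyl member and the isopropoxy member alike, C9 of the sulfine carries an isopropyl group and is joined by a double bond to S3, which bears a positive formal charge and carries O1 with a negative one. Its partner is an alkene with the carbons C2 and C8, C8 being a methylene end. The right-hand side of each reaction is one molecule without formal charges, with a ring of five atoms running C9, S3, O1, C8, C2. Two bonds are new there: C9-C2 forms and O1-C8 forms. No link between two atoms is gone: C9-S3 drops to a single bond, and C2-C8 drops to a single bond. The one group that is changed stands on C2: a cyclobutyl group, attached through a ring carbon, in the cyclobutyl member, and an isopropoxy group, attached through its oxygen, in the isopropoxy member. On both sides it sits directly on C2, an atom whose bonds change: an alkene carbon on the left, a ring atom bonded to C9 and C8 on the right.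

The structures of reactants and products were optimised once, in the gas phase, and both media use them; two reaction energies within 1.0 kcal/mol of each other are too close to call; otherwise the more negative one is named as the lower; neither the kind of energy nor the level changes: each number is an electronic reaction energy at B3LYP-D3(BJ)/def2-SVP; a reaction energy is, for both members, the difference between the separate, relaxed molecules of the two sides, left-hand side subtracted from right-hand side.

The cyclobutyl member's reaction energy in the gas phase amounts to -45.0 kcal/mol, the isopropoxy member's to -39.6 kcal/mol: the cyclobutyl member is lower in reaction energy by 5.4 kcal/mol.

Taken in a conductor-like polarizable continuum model of toluene, the reaction energy is -43.4 kcal/mol in the cyclobutyl member's case and -38.0 kcal/mol in the isopropoxy member's; the difference comes to 5.4 kcal/mol, and the lower value belongs to the cyclobutyl member.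

The difference, the isopropoxy member's reaction energy less the cyclobutyl member's, is what a formal exchange would cost or give: the isopropoxy member's reaction forwards together with the cyclobutyl member's backwards.

On going from the gas phase to the conductor-like model of toluene the reaction energy of the cyclobutyl member shifts by +1.6 kcal/mol, the one of the isopropoxy member by +1.6 kcal/mol; the difference is +5.4 kcal/mol both times: unchanged to the tenth.

From 376 reactions of this class 480 pairs were formed and counted: a pair's difference changes by a median of 0.3 kcal/mol, against 1.8 kcal/mol for a reaction energy alone, both as sizes; in eight pairs out of ten the change is 0.5 kcal/mol or less; a lower member can be named in the gas phase in 374 pairs: in the conductor-like model of toluene the same member is lower in 364, the other in none, and the call is too close in 10; this pair was itself counted.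

In the case of one more pair from this class, carry the difference in the gas phase over unchanged; eight times out of ten the difference in the conductor-like model of toluene lies within 0.5 kcal/mol of that; the ranking is kept in 364 of 374 ranked pairs; single reaction energies are shifted at least twice as much, 1.8 kcal/mol against 0.3 kcal/mol in the median; the accuracy of the continuum model is not what these counts test.

In this pair the difference is the same to the tenth at both settings, within the rule's 0.5 kcal/mol; the ranking is the same both times: the cyclobutyl member lies lower in the gas phase and in the conductor-like model of toluene.

How often such an estimate holds was counted on some computed cases of the class; for further cases it may hold less often.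

A basis as small as def2-SVP describes oxidised sulfur poorly. B3LYP-D3(BJ)/def2-SVP puts the gas-phase reaction energies too low: on the same geometries ωB97M-V/def2-TZVP gives -36.3 kcal/mol for the cyclobutyl member and -31.1 kcal/mol for the isopropoxy member.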